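`N#CC[N:1]=[N+:3]=[N-:6].C[C:2]([N+](=O)[O-])=[CH2:5]`

Two new bonds have to be made. N1-C2 forms between the substituted nitrogen of the azide and the substituted carbon of the alkene, and N6-C5 forms between the terminal nitrogen of the azide and the methylene end of the alkene. In the same step, N1-N3 drops to a single bond and C2-C5 drops to a single bond. With labels on the atoms involved, the whole reaction reads `N#CC[N:1]=[N+:3]=[N-:6].C[C:2]([N+](=O)[O-])=[CH2:5]>>C[C@@:2]1([N+](=O)[O-])[N:1](CC#N)[N:3]=[N:6][CH2:5]1`.

Now to what goes into the flask. The azide is `N#CC[N:1]=[N+:3]=[N-:6]`, a small molecule with a straight chain of three nitrogens, N1, N3 and N6. It is drawn with a positive charge on N3 and a negative charge on N6. N1 carries a methylene group, and that methylene carries the cyano group, so the cyano group sits one carbon away from the reacting nitrogen. The alkene is `[CH2:5]=[C:2](C)[N+](=O)[O-]`, a nitroalkene. C2 carries a methyl group and the nitro group, while C5 is a plain methylene end with two hydrogens and no substituent.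

What comes out is a single molecule, the triazoline `C[C@:2]1([N+](=O)[O-])[CH2:5][N:6]=[N:3][N:1]1CC#N`. Its five-membered ring runs C2, N1, N3, N6, C5 and back to C2, with three nitrogens and two carbons. A double bond joins N3 and N6 in the ring, and the charges drawn on the azide chain are gone. The methyl and nitro groups both stay on C2, which now has four different groups and is drawn as a stereocentre. The cyanomethyl group stays on N1, right beside C2, so the substituted nitrogen and the substituted carbon are ring neighbours. C5 is now the ring methylene, bonded to N6. The nitro and cyano groups come through as drawn, each intact.

47 reactions that we have computed ourselves make up a card of this reaction's class: each, as drawn, a 1,3-dipolar cycloaddition of an azide to an alkene, each with a path that joins its two ends; all of them are computed here along the path that bonds the substituted carbon of the alkene to the substituted nitrogen of the azide, and pair an azide with a 1,1-disubstituted alkene. A barrier counts from the separated molecules; all energies are electronic, at ωB97M-V/def2-TZVP//B3LYP-D3(BJ)/def2-SVP in the gas phase. On the card the middle eight tenths of the barriers run from 16.1 kcal/mol to 21.1 kcal/mol, around a median of 18.1 kcal/mol. As an estimate for a member left out, the median of the others has a mean absolute error of 2.1 kcal/mol; for 57% of the members it lies within two kcal/mol. This reaction's own estimate, made without it, is 18.3 kcal/mol. Calculated, the barrier is 17.4 kcal/mol. This barrier lies inside the span in which eight of ten of the card's barriers lie. The estimate is 0.9 kcal/mol too high; this miss is smaller than the card's mean error, 2.1 kcal/mol. At the saddle point, N1-C2 measures 2.15 Å to 2.27 Å in eight of ten of the card's reactions, 2.20 Å by the card's estimate and 2.15 Å in the calculation; N6-C5 measures 1.99 Å to 2.12 Å in eight of ten of the card's reactions, 2.06 Å by the card's estimate and 2.03 Å in the calculation. The saddle point is early, judged by how far the bond changes have come.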